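`C/[C:2]([CH3:4])=[C:9](\Cl)[CH:3]=[O:7]`

H4-O7 has to be made and H4-C4 has to be broken in `C/[C:2]([CH3:4])=[C:9](\Cl)[CH:3]=[O:7]>>C[C:2](=[CH2:4])/[C:9](Cl)=[CH:3]\[OH:7]`.

As drawn, from left to right, this step is a [1,5] sigmatropic shift of hydrogen from a methyl group, cis to the carbonyl group, to the oxygen of an enone or enal, giving a dienol.

What is the reactant? `C[C:2]([CH3:4])=[C:9](Cl)[CH:3]=[O:7]` is an aldehyde, with C3 as the aldehyde carbon, double-bonded to O7 and singly bonded to C9. C9 carries the chlorine and is double-bonded to C2. C2 carries two methyl groups, and C4, the carbon of one of them, holds H4.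

What is the product? `[CH2:4]=[C:2](C)/[C:9](Cl)=[CH:3]\[OH:7]` is a chlorinated dienol. O7 is a hydroxyl oxygen on C3 and bears the former H4. C4 is a methylene end on C2, and the other methyl group sits on C2 beside it.

Which other bonds change in the drawing? C4-C2 rises to a double bond, and C9-C3 rises to a double bond. C2-C9 drops to a single bond, and C3-O7 drops to a single bond.

Electronic energies in the gas phase are used throughout; reaction energies are differences between the reactant and the product, each at its lowest located minimum; both levels are run on one set of geometries, from B3LYP-D3(BJ)/def2-SVP.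

The reaction energy of this step is 8.8 kcal/mol at M06-2X/def2-TZVP, 10.4 kcal/mol at ωB97M-V/def2-TZVP, a shift of +1.6 kcal/mol.

For this class (153 counted steps), shifts run from +1.5 kcal/mol to +2.0 kcal/mol in eight cases of ten, with a median of +1.8 kcal/mol; this step, one of those counted, lies inside that span.

On a further step of the class, the estimate of the reaction energy at ωB97M-V/def2-TZVP is the value at M06-2X/def2-TZVP plus 1.8 kcal/mol, with a margin of 0.3 kcal/mol (how far the span above reaches from its median); the margin is on the shift between the two levels alone, not on how accurate either level is.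

On this step: 8.8 kcal/mol plus 1.8 kcal/mol gives 10.6 kcal/mol, where ωB97M-V/def2-TZVP gives 10.4 kcal/mol; 0.2 kcal/mol apart, inside the margin.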